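How high is the climb in this step: `C/[CH:4]=[CH:8]/[CH2:2][SiH:1](C)C>>C[C@@H:4]([CH:8]=[CH2:2])[SiH:1](C)C`? As drawn, from left to right, this step is a 1,3-silyl shift of an allylsilane. I start with the drawing. Si1 carries one hydrogen and two methyl groups, and it sits on the methylene carbon C2. C2 is joined to C8. C8 is double-bonded to C4, and C4 carries a methyl group. On the right, Si1 sits on C4, and C8 is double-bonded to C2, which is now a terminal methylene. C4 has become a stereocentre. I write down the changes. Si1-C4 forms. Si1-C2 breaks. C8-C4 drops to a single bond. C2-C8 rises to a double bond.

The silicon has to pass from one end of this three-carbon unit to the other. What holds Si1 at the saddle point: one carbon or both? I need reference lengths. The ends of the path have Si1-C2 at 1.90 Å at the reactant end of the path and Si1-C4 at 1.92 Å at the product end of the path. The optimised saddle point has lengths of 2.35 Å for Si1-C4 and 2.35 Å for Si1-C2 at the transition state. I commit to comparing the bonds by order now. Bond orders are Wiberg bond orders in the IAO basis and charges are IAO charges, at B3LYP-D3(BJ)/def2-SVP. The same structure has an Si1-C4 bond order of 0.26 at the transition state and an Si1-C2 bond order of 0.24. How far has each bond come? As for progress, Si1-C4 stands at 28% of its change in bond order, and Si1-C2 stands at 75% of its change in bond order. I state the comparison plainly: at the transition state, Si1-C2 is further along than Si1-C4.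

Now the three carbons between the two silicon contacts. Here I find a C2-C8 bond order of 1.28 at the transition state and a C8-C4 bond order of 1.31. What about the charge on the atom that receives the silicon? The calculation has C4 with a charge of -0.14 e at the reactant end of the path and C4 with a charge of -0.26 e at the transition state. And on the silicon itself? I read Si1 with a charge of 0.96 e at the reactant end of the path and Si1 with a charge of 1.05 e at the transition state.

Where does this point lie between the two ends? The saddle point is central, and the path runs in one stage.

Now I can turn to the height of the climb. Barriers are counted from the minimum at the reactant end of the path; unless something else is named they are given in electronic energy, in the gas phase, at ωB97M-V/def2-TZVP//B3LYP-D3(BJ)/def2-SVP. For this step the calculation gives a barrier of 49.1 kcal/mol in electronic energy above the minimum at the reactant end of the path at ωB97M-V/def2-TZVP//B3LYP-D3(BJ)/def2-SVP in the gas phase. One question remains: where does the step end? I arrive at a reaction energy in electronic energy between the minima at the two ends of the path at ωB97M-V/def2-TZVP//B3LYP-D3(BJ)/def2-SVP in the gas phase that comes to 3.0 kcal/mol.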